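Let us begin with what the forecaster can see: the structures on the board, the bonds that change, the level, the medium and the question. What it cannot see is any number from the calculation. Here is the step as drawn: `[N-:5]=[N+:8]=[O:4].C/[CH:9]=[CH:7]\C1OCCO1>>C[C@H:9]1[N:5]=[N:8][O:4][C@H:7]1C1OCCO1`. As drawn, from left to right, this step is a 1,3-dipolar cycloaddition of nitrous oxide to an alkene. Partner A is `[N-:5]=[N+:8]=[O:4]`, which bears O4, N5 and N8, and partner B is `C/[CH:9]=[CH:7]\C1OCCO1`, which bears C7 and C9.

Let us read the drawing before anything else. Partner A is a chain of three atoms with N8 in the middle, and partner B carries a methyl group on C9 and a five-membered ring with two oxygens on C7. Two bonds form, O4-C7 and N5-C9, and they close a five-membered ring of O4, N8, N5, C9 and C7. O4-N8 and C7-C9 each drop to a single bond.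

Now we retell the forecast. The forecaster reasoned that this dipole would be a poor one, with cumulated bonds that would have to be bent and partly broken. The alkene should offer only slight help. The forecaster argued that both points would push the barrier up. It also reasoned that the nitrogen end would be the keener terminus and would reach for C9. The oxygen end was thought to be the less reactive one, and it was expected to stay clearly further from C7. The forecaster concluded that the transition state would be central, because the dipole would distort strongly and the reaction would release only a moderate amount of energy.

Now we turn to the calculation, and we start with the oxygen end of the saddle point. The optimised structure has an O4-C7 distance of 2.10 Å at the transition state. The forecast of 2.30 Å for O4-C7 was 0.20 Å too long. The closed ring has an O4-C7 distance of 1.44 Å at the product end of the path.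

We move across to the nitrogen end, where the saddle point shows an N5-C9 distance of 2.02 Å at the transition state. The forecast of 2.05 Å for N5-C9 was 0.03 Å too long, which counts as a hit. The ring closes with an N5-C9 distance of 1.48 Å at the product end of the path.

Next comes the height of the climb. Unless something else is named, an energy here is an enthalpy at ωB97M-V/def2-TZVP on geometries from B3LYP-D3(BJ)/def2-SVP in the gas phase and a barrier is counted from the complex of the two partners. We split the climb to the saddle point into what it costs to reshape each partner and what the reshaped partners then give back. The 34.1 kcal/mol of electronic energy to distort partner A, the 9.8 kcal/mol of electronic energy to distort partner B and the electronic interaction energy of -22.5 kcal/mol between them add up to the barrier of 21.4 kcal/mol in electronic energy above the separated molecules at B3LYP-D3(BJ)/def2-SVP in the gas phase. The height we are after comes out as a barrier of 31.3 kcal/mol in enthalpy above the complex of the two partners at ωB97M-V/def2-TZVP//B3LYP-D3(BJ)/def2-SVP in the gas phase. The blind forecast of 28.0 kcal/mol for the barrier in enthalpy above the complex of the two partners at ωB97M-V/def2-TZVP//B3LYP-D3(BJ)/def2-SVP in the gas phase was 3.3 kcal/mol too low. Across the whole path the calculation gives a reaction energy of -10.4 kcal/mol in enthalpy between the minima at the two ends of the path at ωB97M-V/def2-TZVP//B3LYP-D3(BJ)/def2-SVP in the gas phase.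

Let us look at the frontier orbitals of the two partners: the gap from the HOMO of partner B to the LUMO of partner A at B3LYP-D3(BJ)/def2-SVP, 6.4 eV, is smaller than the gap from the HOMO of partner A to the LUMO of partner B at B3LYP-D3(BJ)/def2-SVP, 9.5 eV. Charges are IAO charges and bond orders are Wiberg bond orders in the IAO basis, at B3LYP-D3(BJ)/def2-SVP. At the saddle point, partner A has taken up 0.17 e of charge at the transition state.

That leaves the question of how far the bonds have come. The new bonds appear as O4-C7 with a bond order of 0.32 at the transition state and N5-C9 with a bond order of 0.42. The bonds of the old framework appear as O4-N8 with a bond order of 1.38, C7-C9 with a bond order of 1.47 and N5-N8 with a bond order of 2.10. O4-C7 stands at 34% of its change in bond order, and N5-C9 stands at 44% of its change in bond order. The two forming bonds have made 39% of their change in bond order on average. The structure has a synchronicity of 0.87 at the transition state. The blind forecast that the transition state would be central does not hold: the transition state is early.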